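Which groups sit on the reacting atoms of this step, `CC(=O)c1cc[c:3]([C:2](=O)[N:4]=[N+:6]=[N-:8])cc1>>CC(=O)c1cc[c:3]([N:4]=[C:2]=O)cc1.[N:6]#[N:8]`?

The step drawn here, read from left to right, is a Curtius rearrangement.

What is the molecule on the left? It is an acyl azide, `CC(=O)c1cc[c:3]([C:2](=O)[N:4]=[N+:6]=[N-:8])cc1`, built on a benzene ring. The ring carbon C3 carries the carbonyl carbon C2, and C2 bears a doubly bonded oxygen and the azide chain N4, N6, N8. N4 is the chain's nitrogen on C2 and has no formal charge; N6 has a formal plus charge and N8 a formal minus charge. An acetyl group stands on the ring carbon para to C3.

What stands on the right? There are two molecules: the isocyanate `CC(=O)c1ccc(N=C=O)cc1` and dinitrogen `[N:6]#[N:8]`, which consists of N6 and N8.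

Which bonds are new and which are gone? C3-N4 forms, joining the ring carbon directly to the nitrogen. C3-C2 breaks, which parts the ring carbon from its carbonyl carbon. N4-N6 breaks, which separates dinitrogen from the organic product.

How are the atoms of the new group and of dinitrogen bonded? C2 stands between N4 and its oxygen, and C2-N4 rises to a double bond. N6-N8, drawn double in the azide, is a triple bond in dinitrogen.

A reaction energy is the difference between the separate, relaxed molecules of the two sides; both levels are run on one set of geometries, from B3LYP-D3(BJ)/def2-SVP; all energies are electronic energies in the gas phase. At B3LYP-D3(BJ)/def2-SVP this step's reaction energy is -45.2 kcal/mol; at ωB97M-V/def2-TZVP it is -54.0 kcal/mol; the shift is -8.8 kcal/mol. Within the class, over 224 counted steps, the shift has a median of -9.1 kcal/mol, eight of ten from -9.6 kcal/mol to -8.6 kcal/mol; among those counted, this step lies inside that span. Given a further step of the class, the reaction energy at ωB97M-V/def2-TZVP is estimated as the one at B3LYP-D3(BJ)/def2-SVP less 9.1 kcal/mol, usually to within 0.5 kcal/mol, as far as that span reaches from the median; it is the shift's spread that the margin measures: how near either level comes to the true value is another matter. This step by the rule: -45.2 kcal/mol less 9.1 kcal/mol comes to -54.3 kcal/mol, where ωB97M-V/def2-TZVP gives -54.0 kcal/mol, a gap of 0.3 kcal/mol, inside the margin.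

How often such an estimate holds was counted on some computed cases of the class; for further cases it may hold less often.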